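Which bonds have to be made and broken in the step `O=[N+]([O-])c1cccc([N:1]=[N+:8]=[N-:9])c1.COC(=O)[C:3]#[N:2]>>COC(=O)[c:3]1[n:1](-c2cccc([N+](=O)[O-])c2)[n:8][n:9][n:2]1`, and what sits at the reacting atoms?

The step drawn here, read from left to right, is a 1,3-dipolar cycloaddition of an organic azide to a cyano group.

N1-C3 and N9-N2 have to be made. No bond has to be broken outright: no atom leaves its partner in this step.

Two molecules stand on the left. The azide `[N-:9]=[N+:8]=[N:1]c1cccc([N+](=O)[O-])c1` is a benzene ring carrying a nitro group and, meta to it, the chain of N1, N8 and N9, with N1 bonded to a ring carbon, N8 formally positive and N9 formally negative. The other molecule, `COC(=O)[C:3]#[N:2]`, is a methyl ester whose carbonyl carbon bears the cyano group, with C3 triply bonded to N2. N1 and N9 are the two ends of the chain, C3 and N2 the two ends of the triple bond, and each new bond joins an end of one to an end of the other.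

One molecule stands on the right, `COC(=O)[c:3]1[n:2][n:9][n:8][n:1]1-c1cccc([N+](=O)[O-])c1`, with a five-membered ring of one carbon and four nitrogens, running C3, N1, N8, N9, N2 and back to C3. C3-N2, a triple bond on the left, and N8-N9, a double bond on the left, are both ring bonds on the right. N1 carries the benzene ring with its nitro group, C3 carries the ester group, and these two ring atoms are neighbours, joined by the new bond. N8, N9 and N2 carry no substituent, and the formal charges of N8 and N9 are gone from the drawing.

The two levels differ in how the energy is computed, not in the structures: the geometries are those of B3LYP-D3(BJ)/def2-SVP; each reaction energy is taken between the separate, relaxed molecules of the two sides; electronic energies in the gas phase are used throughout.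

For this step the calculation gives a reaction energy of -25.0 kcal/mol at B3LYP/def2-SVP and of -31.3 kcal/mol at B3LYP-D3(BJ)/def2-SVP: the reaction energy shifts by -6.3 kcal/mol.

Among the 31 steps counted for this class, the median shift is -6.8 kcal/mol and eight of ten fall between -8.5 kcal/mol and -5.7 kcal/mol; among those counted, this step lies inside that span.

As to a further step of the class, the estimate of the reaction energy at B3LYP-D3(BJ)/def2-SVP is the value at B3LYP/def2-SVP less 6.8 kcal/mol, usually to within 1.7 kcal/mol (how far that span reaches from its median); what the margin covers is the shift's spread among the counted steps, not the error of either level.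

This step by the rule: -25.0 kcal/mol less 6.8 kcal/mol comes to -31.8 kcal/mol; the value computed at B3LYP-D3(BJ)/def2-SVP is -31.3 kcal/mol, 0.5 kcal/mol away, inside the margin; without the median shift the two values lie 6.3 kcal/mol apart.

How often such an estimate holds was counted on some computed cases of the class; for further cases it may hold less often.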